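In `COC(=O)c1cccc(-[n:3]2[n:1][n:7][c:9](C)[n:5]2)c1>>COC(=O)c1cccc([N-:3][N+:5]#[C:9]C)c1.[N:1]#[N:7]`, no bond has to be made between atoms that stand apart in the reactant, and two bonds have to be broken, C9-N7 and N3-N1. As drawn, from left to right, this step is a loss of dinitrogen from a 2,5-disubstituted tetrazole to a nitrile imine. The reactant `COC(=O)c1cccc(-[n:3]2[n:1][n:7][c:9](C)[n:5]2)c1` is a methyl benzoate that carries a tetrazole on its benzene ring. The tetrazole is a five-membered ring of four nitrogen atoms and one carbon atom. Read round that ring, the atoms run N3, N1, N7, C9, N5 and back to N3. N3 bears the benzene ring, and C9 bears a methyl group. N1, N7 and N5 bear no group at all. The ester group stands meta to N3 on the benzene ring: one ring carbon lies between the carbon that holds N3 and the carbon that holds the ester group. That group is not attached to any of the labelled atoms.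

The two bonds that break lie on opposite sides of the pair N1 and N7. C9-N7 runs from the carbon with the methyl group to a nitrogen with no group, and N3-N1 runs from the nitrogen with the benzene ring to a nitrogen with no group. When C9-N7 and N3-N1 break, N1 and N7 leave as one unit, and N1-N7 rises to a triple bond in dinitrogen, `N#N`. The three other ring atoms stay linked as an open chain, with N5 in the middle, joined to N3 on one side and to C9 on the other. C9-N5 rises to a triple bond. The second product, `C[C:9]#[N+:5][N-:3]c1cccc(C(=O)OC)c1`, is the nitrile imine. Its chain runs from the benzene ring through N3 and N5 to C9, and C9 still holds its methyl group. As drawn, this product has a formal negative charge on N3, the atom that holds the benzene ring, and a formal positive charge on N5, the central atom of the chain. The drawn reactant and dinitrogen have no formal charges. The ester group and the benzene ring appear unchanged in the nitrile imine.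

Energies are electronic, at B3LYP-D3(BJ)/def2-SVP in the gas phase, counted from the minimum at the reactant end of the path; how far a bond has come means the share made of its change in Wiberg bond order between the path's two ends. 38.3 kcal/mol is the barrier, +17.0 kcal/mol the reaction energy. The saddle point in numbers: C9-N7 1.77 Å (bond order 0.54) and N3-N1 2.19 Å (bond order 0.31). There the two breaking bonds have come 67% of their way on the mean; in its class, 215 steps computed alike, the median is 68% and eight of ten lie between 67% and 70%: this step lies at the lower edge of that span, within a point of its end. These steps split at their median reaction energy, +18.9 kcal/mol: the less uphill half has its saddle points at a median of 68%, the other half at 68%: within a point of each other: in this class the two halves do not part; this step is of the less uphill half. Its class beside two others computed alike, in the order of their median reaction energies; each gives that median and the median of how far the bonds have come at the saddle points: a Diels-Alder reaction, 3,859 steps: -34.9 kcal/mol, 35%; a [3,3]-sigmatropic rearrangement of an allylic cyanate or thiocyanate to an isocyanate or isothiocyanate, 162 steps: -29.8 kcal/mol, 38%; this step's class, 215 steps: +18.9 kcal/mol, 68%. In this step's class the bonds have come within 2 points of the class's median in eight of ten or more of the steps: so much to allow for on a next step of the class.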